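In `CC(=O)[C:5]#[N+:4][N-:9]C.C[C:2]#[C:6]Br>>CC(=O)[c:5]1[n:4][n:9](C)[c:6](Br)[c:2]1C`, an acetyl group sits on C5 and a methyl group on N9 of the nitrile imine `C[N-:9][N+:4]#[C:5]C(C)=O`, while the alkyne `C[C:2]#[C:6]Br` carries a methyl group on C2 and a bromine atom on C6. The step drawn here, read from left to right, is a 1,3-dipolar cycloaddition of a nitrile imine to an alkyne. The nitrile imine is an open chain of C5, N4 and N9: C5 is joined to N4 by a triple bond, N4 is joined to N9 by a single bond, and the drawing places a formal positive charge on N4 and a formal negative charge on N9. The alkyne has its triple bond between C2 and C6. The product `CC(=O)[c:5]1[n:4][n:9](C)[c:6](Br)[c:2]1C` carries no formal charges and has a ring of five atoms, in the sequence C5, N4, N9, C6, C2. That ring holds two adjacent nitrogen atoms and three carbon atoms. Two bonds are new on this side: C5-C2 forms between the acetyl-bearing carbon and the methyl-bearing alkyne carbon, and N9-C6 forms between the methylated nitrogen and the bromine-bearing carbon. No drawn bond is gone. C5-N4 and C2-C6, each triple in a reactant, stand as double bonds in the drawing of the product. Electronic energies in the gas phase are used throughout; reaction energies are differences between the separate, relaxed molecules of the two sides; the geometries come from B3LYP-D3(BJ)/def2-SVP and stay the same at both levels. From M06-2X/def2-TZVP to ωB97M-V/def2-TZVP this step's reaction energy goes from -113.6 kcal/mol to -118.4 kcal/mol, a shift of -4.8 kcal/mol. Over 384 counted steps of this class, the shift has a median of -4.0 kcal/mol, eight of ten from -5.1 kcal/mol to -3.1 kcal/mol; among those counted, this step lies inside that span. Given a further step of the class, the reaction energy at ωB97M-V/def2-TZVP is estimated as the one at M06-2X/def2-TZVP less 4.0 kcal/mol, usually to within 1.1 kcal/mol, as far as that span reaches from the median; the margin tells how well the one level can stand in for the other in this class, not how accurate either is. This step by the rule: -113.6 kcal/mol less 4.0 kcal/mol comes to -117.6 kcal/mol; at ωB97M-V/def2-TZVP the calculation gives -118.4 kcal/mol, 0.8 kcal/mol away, inside the margin.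

How often such an estimate holds was counted on some computed cases of the class; for further cases it may hold less often.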